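`C/[N+:3]([CH2-:6])=[CH:7]\c1ccc(F)cc1.OC[C:2]#[CH:1]`

Exam question: across four alkyne partners that differ in one group, which computed quantities change from member to member along with the barrier of the ring closure?

The one position that varies is the group on C2 of the alkyne, and four groups are tried there: hydroxymethyl, chloro, bromo and methylthio. The four alkynes are `C#CCO`, `C#CCl`, `C#CBr` and `C#CSC`, in that order, and each of them meets the same partner, `[CH2-]/[N+](C)=C/c1ccc(F)cc1`. The whole step, drawn for the hydroxymethyl member, is `C/[N+:3]([CH2-:6])=[CH:7]\c1ccc(F)cc1.OC[C:2]#[CH:1]>>C[N:3]1[CH2:6][CH:1]=[C:2](CO)[C@H:7]1c1ccc(F)cc1`.

All four members share the same bond changes, and the labels C1, C2, N3, C6 and C7 mean the same atoms in each. In the partner, N3 carries a positive formal charge, C6 carries a negative one, and C7 is doubly bonded to N3 and carries the fluorophenyl ring. In the alkyne, C1 carries a hydrogen and is triply bonded to C2, and C2 carries the group that varies. Two bonds form: C7-C2 and C6-C1. C7-N3 drops to a single bond, and C2-C1 is drawn as a double bond in the product. The product ring holds five atoms: N3, C6, C1, C2 and C7. The reacting atoms at the transition state form a ring of five in every member. In the product, C1 and C2 are the two carbons of the ring double bond, C7 carries the fluorophenyl ring, and N3 keeps its methyl group.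

What differs sits in one place: the group on C2, directly on the atom that takes up the new bond to C7. C1, the other alkyne carbon, takes up the bond to C6 and carries a hydrogen in all four members. As drawn, the members fall into three groups by the atom joined to C2. The hydroxymethyl member joins C2 to a carbon, with the oxygen on that carbon. The methylthio member joins C2 to a sulfur, which carries a methyl group. The chloro and bromo members join C2 directly to a halogen atom, and these two differ in which halogen it is. In the product the group stays on C2, on the ring double bond and next to C7, the carbon that bears the fluorophenyl ring.

Two things are open. How high is the barrier for each group? Which other quantity, taken one at a time, changes along with it? The reaction energy, the lengths of the two new bonds, their progress and the charge on C2 are the candidates.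

Unless something else is named, an energy here is an electronic energy at ωB97M-V/def2-TZVP on geometries from B3LYP-D3(BJ)/def2-SVP in the gas phase and a barrier is counted from the separated molecules. The calculation finds a barrier of -3.0 kcal/mol in electronic energy above the separated molecules at ωB97M-V/def2-TZVP//B3LYP-D3(BJ)/def2-SVP in the gas phase for the hydroxymethyl member. The two halogen members stand side by side: the barrier in electronic energy above the separated molecules at ωB97M-V/def2-TZVP//B3LYP-D3(BJ)/def2-SVP in the gas phase for the chloro member, -1.7 kcal/mol, and that for the bromo member, -2.5 kcal/mol, are about the same. The lowest barrier in electronic energy above the separated molecules at ωB97M-V/def2-TZVP//B3LYP-D3(BJ)/def2-SVP in the gas phase in the series is -4.3 kcal/mol, for the methylthio member. The members span a range of 2.6 kcal/mol between the lowest and the highest value of the barrier in electronic energy above the separated molecules at ωB97M-V/def2-TZVP//B3LYP-D3(BJ)/def2-SVP in the gas phase in the series.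

Each product holds the five-atom ring, and the first quantity to ask about is the reaction energy. In rising order of the reaction energy in electronic energy between the separate, relaxed molecules of the two sides at ωB97M-V/def2-TZVP//B3LYP-D3(BJ)/def2-SVP in the gas phase: the chloro member, -97.6 kcal/mol, and the bromo member, -97.1 kcal/mol, about the same; the hydroxymethyl member, -92.1 kcal/mol; the methylthio member, -90.3 kcal/mol. Does the reaction energy go along with the barrier?

Among the four members, in every pair that differs in both, the lower barrier in electronic energy above the separated molecules at ωB97M-V/def2-TZVP//B3LYP-D3(BJ)/def2-SVP in the gas phase goes with the higher reaction energy between the separate, relaxed molecules of the two sides.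

Attention turns to the transition state and to the two new bonds. How long is C7-C2, the new bond at the carbon that bears the group? In rising order of the length of C7-C2 at the transition state: the chloro member, 2.58 Å, and the hydroxymethyl member, 2.58 Å, about the same; the bromo member, 2.64 Å; the methylthio member, 2.69 Å. And C6-C1, the new bond at the end of the alkyne that carries a hydrogen? In rising order of the length of C6-C1 at the transition state: the hydroxymethyl member, 2.44 Å, and the methylthio member, 2.47 Å, about the same; the chloro member, 2.57 Å, and the bromo member, 2.60 Å, about the same. Does the C6-C1 distance go along with the barrier?

Among the four members, in every pair that differs in both, the lower barrier in electronic energy above the separated molecules at ωB97M-V/def2-TZVP//B3LYP-D3(BJ)/def2-SVP in the gas phase goes with the shorter C6-C1 distance at the transition state; in one further pair the barrier differs though that distance does not.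

The next question is how far each new bond has come. Charges are IAO charges and bond orders are Wiberg bond orders in the IAO basis, at B3LYP-D3(BJ)/def2-SVP. Read in bond order, C7-C2 stands at 14% of its change in bond order at the transition state of the hydroxymethyl member, and C6-C1 stands at 19% of its change in bond order. The methylthio group on C2 gives a second pair of values: C7-C2 stands at 10% of its change in bond order at the transition state of the methylthio member, and C6-C1 stands at 15% of its change in bond order. For the chloro and bromo members the calculation reports one fact each: C6-C1 and C7-C2 are about equally far along at the transition state of the chloro member, and at the transition state of the bromo member, C6-C1 and C7-C2 are about equally far along. Seen along the path, the transition state is early in all four members.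

The last quantity is a charge, read on the atom that carries the varied group. What charge does C2 carry at the transition state? In rising order of the charge on C2 at the transition state: the methylthio member, -0.25 e; the bromo member, -0.21 e; the chloro member, -0.14 e; the hydroxymethyl member, -0.09 e.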